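The bonds to be made and broken can be read from `C=[C:7]([N:4]=[C:2]=O)[CH2:8]N>>C=[C:7]=[N:4][C:2](=O)[CH2:8]N`: C8-C2 forms and C8-C7 breaks. What is called its class here: steps of two public data sets, computed anew, whose bonds form, break and change in order between the same elements and in the same pattern as this one's. The reactant is an allylic amine and an isocyanate in one molecule. Its central alkene carbon, C7, has three neighbours: a terminal methylene carbon joined by a double bond, the isocyanate nitrogen N4 joined by a single bond, and the methylene carbon C8. C8 carries two hydrogens and a primary amino group. N4 is doubly bonded to C2, and C2 is doubly bonded to oxygen, so C2 has two neighbours and bears no hydrogen. The reacting atoms lie along the chain C8, C7, N4, C2, with C8 and C2 at its two ends. The new bond links those two ends, and the aminomethyl group, C8 with its hydrogens and its amino nitrogen, passes as one unit from C7 to C2. At the saddle point the reacting atoms form a ring of four atoms. Along the same chain, C7-N4 rises to a double bond and N4-C2 drops to a single bond. The terminal methylene carbon and the oxygen keep their double bonds, and every hydrogen stays on its atom, so reactant and product are isomers. The product is a ketenimine: C7 now bears two double bonds, one to the terminal methylene carbon and one to N4, and C2 is a carbonyl carbon bearing N4 and C8. Counted from the minimum at the reactant end of the path: electronic energies, gas phase, geometries from B3LYP-D3(BJ)/def2-SVP throughout. 94.1 kcal/mol at B3LYP/def2-SVP, 93.8 kcal/mol at B3LYP-D3(BJ)/def2-SVP: this step's barrier moves by -0.3 kcal/mol between the two. Over 135 steps of the class, computed alike, that change has a median of -0.6 kcal/mol; its middle eight tenths run from -1.4 kcal/mol to +0.3 kcal/mol: this step lies inside that span. The barrier at B3LYP/def2-SVP with the class's median added came within 0.9 kcal/mol of the barrier at B3LYP-D3(BJ)/def2-SVP in eight of ten or more of these steps: allow for as much on a next step of the class. This step's own sum, 93.5 kcal/mol, misses its barrier at B3LYP-D3(BJ)/def2-SVP by 0.3 kcal/mol: within the allowance; without the median added the miss is 0.3 kcal/mol; this step is one of the 135 steps counted.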